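At the reactant end of the path stand the two partners of the reaction `[CH:8]#[N+:3][CH2-:9].FC[C:6]#[CH:5]>>FC[C:6]1=[CH:5][CH:8]=[N:3][CH2:9]1`, with every bond still as drawn on the left. As drawn, from left to right, this step is a 1,3-dipolar cycloaddition of a nitrile ylide to an alkyne. In `[CH:8]#[N+:3][CH2-:9]` three heavy atoms form a chain: C8 carries one hydrogen and a triple bond to N3, N3 bears the positive formal charge and a single bond to C9, and C9 is a methylene end with the negative formal charge. In `FC[C:6]#[CH:5]` a triple bond joins C5, which carries one hydrogen, to C6, which carries the fluoromethyl group. Two new bonds form: C8-C5 links the two carbons that each carry one hydrogen, and C9-C6 links the methylene end to the carbon with the fluoromethyl group. The product `FC[C:6]1=[CH:5][CH:8]=[N:3][CH2:9]1` holds a five-membered ring. Going round it, the atoms run C6, C5, C8, N3, C9 and back to C6. In the ring, C5 is bonded to C6, C8 and its hydrogen, and C6 to C5, C9 and the carbon of the fluoromethyl group. C5-C6 is drawn as a double bond there, against the triple bond of the alkyne, and N3 is drawn with a double bond to C8. N3 and C9 carry no formal charge in that drawing. C9 keeps both of its hydrogens and C8 its one hydrogen.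

Unless something else is named, an energy here is an electronic energy at B3LYP-D3(BJ)/def2-SVP in the gas phase, and a barrier is counted from the complex of the two partners. Bond orders are Wiberg bond orders in the IAO basis and charges are IAO charges. The atoms to watch along the path are the pairs C8 with C5 and C9 with C6. 2% into the stretch of the path in which the bonds change, the electronic energy at B3LYP-D3(BJ)/def2-SVP in the gas phase stands at 4.3 kcal/mol above the complex of the two partners; C8-C5 is 2.66 Å long (bond order 0.08), C9-C6 is 2.80 Å long (0.06). Where does the transition state lie? The transition state lies at 24% of the stretch of the path in which the bonds change. How high is the climb to it? The climb comes out as a barrier of 7.3 kcal/mol in electronic energy above the complex of the two partners at B3LYP-D3(BJ)/def2-SVP in the gas phase. Beside it stands a barrier of 8.8 kcal/mol in electronic energy above the complex of the two partners at ωB97M-V/def2-TZVP//B3LYP-D3(BJ)/def2-SVP in the gas phase. How far have the two forming bonds come at that point? The two forming bonds have made 19% of their change in bond order at the transition state, on average: by that measure (under 40% early, over 60% late) it is early; where it lies on the way, in per cent of the stretch, is another measure. The path runs in one stage.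

The bonds to look at now are C8-C5 and C9-C6. 98% into the stretch of the path in which the bonds change, the electronic energy at B3LYP-D3(BJ)/def2-SVP in the gas phase stands at 75.0 kcal/mol below the complex of the two partners; C8-C5 is 1.53 Å long (bond order 1.06), C9-C6 is 1.68 Å long (0.94). At 98% of that stretch the path is not yet at its end: the energy there lies 16.8 kcal/mol above the minimum at the product end of the path. The calculation finds a reaction energy in electronic energy between the minima at the two ends of the path at B3LYP-D3(BJ)/def2-SVP in the gas phase that comes to -91.8 kcal/mol.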